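`CN1[CH2:6][C:3](c2ccc(Br)cc2)=[C:5](C)[CH2:8]1`

Take only what the drawing gives. The ring nitrogen carries a methyl group and sits between C6 and C8, the two saturated ring carbons. H6 stands on C6 and H8 stands on C8. C3, next to C6, bears the bromophenyl group. C5, next to C8, bears a methyl group, and C3 and C5 share the ring double bond. The step as drawn is `CN1[CH2:6][C:3](c2ccc(Br)cc2)=[C:5](C)[CH2:8]1>>Cn1[cH:6][c:3](-c2ccc(Br)cc2)[c:5](C)[cH:8]1.[H][H]`. As drawn, from left to right, this step is a loss of dihydrogen from a five-membered ring (a 1,4-elimination across the ring). H6-H8 forms, while H6-C6 and C8-H8 break. C6-C3 and C5-C8 gain double-bond character, and C3-C5 drops to a single bond.

What might one make of this from the structures alone? The forecaster pictured a pericyclic path through a cyclic array of the two carbon-hydrogen bonds and the ring double bond, running in a single smooth stage. The forecaster reasoned that stretching two strong carbon-hydrogen bonds would make the step difficult. The forecaster judged the aryl and methyl influences small beside the demand of the cyclic array, so both carbon-hydrogen bonds should lengthen in concert. The transition state should sit roughly midway, since the step was expected to be only mildly endothermic.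

None of that is taken on trust here. For the test, what follows is electronic energy at B3LYP-D3(BJ)/def2-SVP in the gas phase wherever nothing else is named, with each barrier counted from the minimum at the reactant end of the path. The bond orders are of Wiberg's kind, in the IAO basis and the charges are IAO charges.

How far apart do H6 and H8 stand at a point on the way up? 26% into the stretch of the path in which the bonds change, the electronic energy at B3LYP-D3(BJ)/def2-SVP in the gas phase stands at 42.7 kcal/mol above the minimum at the reactant end of the path; H6-H8 is 1.28 Å long (bond order 0.24), H6-C6 is 1.40 Å long (0.63), C8-H8 is 1.42 Å long (0.62).

Where on the path does the transition state lie? The transition state comes at 36% of the stretch of the path in which the bonds change. The blind forecast that the transition state would be central holds: judged by how far the bond changes have come, the transition state is central.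

And how high is it? The transition state carries a barrier in electronic energy above the minimum at the reactant end of the path at B3LYP-D3(BJ)/def2-SVP in the gas phase that comes to 45.6 kcal/mol. Beside it stands a barrier in electronic energy above the minimum at the reactant end of the path at ωB97M-V/def2-TZVP//B3LYP-D3(BJ)/def2-SVP in the gas phase that comes to 48.1 kcal/mol. The blind forecast of 46.0 kcal/mol for the barrier in electronic energy above the minimum at the reactant end of the path at B3LYP-D3(BJ)/def2-SVP in the gas phase was 0.4 kcal/mol too high, which counts as a hit.

Do C8-H8 and H6-C6 let go one after the other? The blind forecast that the two bonds would change together along the path holds: along the path C8-H8 and H6-C6 change together. C8-H8 and H6-C6 are about equally far along at the transition state.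

And H6-H8, does it keep pace with C8-H8? Along the path C8-H8 and H6-H8 change together. On the shape of the path, the blind forecast that the path would run in one stage holds: the path runs in one stage.

How much of H6-C6 and C8-H8 remains past the transition state? 76% into the stretch of the path in which the bonds change, the electronic energy at B3LYP-D3(BJ)/def2-SVP in the gas phase stands at 25.7 kcal/mol above the minimum at the reactant end of the path; H6-H8 is 0.78 Å long (bond order 0.87), H6-C6 is 1.93 Å long (0.09), C8-H8 is 1.95 Å long (0.09).

The point at 76% of that stretch is not the path's end: its energy stands 21.3 kcal/mol above the minimum at the product end of the path. The calculation finds a reaction energy in electronic energy between the minima at the two ends of the path at B3LYP-D3(BJ)/def2-SVP in the gas phase that comes to 4.4 kcal/mol.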